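`C[C:3](C)=[S+:8][O-:9].C[C:1]#[C:6]Br`

The ring in which the bonds change holds five atoms, C3, S8, O9, C6 and C1, and they meet in this step: `C[C:3](C)=[S+:8][O-:9].C[C:1]#[C:6]Br>>C[C:3]1(C)[S:8][O:9][C:6](Br)=[C:1]1C`. The step drawn here, read from left to right, is a 1,3-dipolar cycloaddition of a sulfine (a thiocarbonyl oxide) to an alkyne. Partner A is `C[C:3](C)=[S+:8][O-:9]`, which bears C3, S8 and O9, and partner B is `C[C:1]#[C:6]Br`, which bears C1 and C6.

Read from the drawing, two bonds form, C3-C1 and O9-C6, and neither is present on the left. C3 carries two methyl groups and is doubly bonded to S8. O9 is bonded to S8 alone and bears the formal negative charge, with the formal positive charge on S8. In partner B, C1 carries a methyl group and C6 a bromine atom. On the right, C3-S8 drops to a single bond, and C1-C6, a triple bond on the left, is drawn as a double bond. The structures leave several things open. How far has each new bond come at the saddle point, and where does that point lie between the two ends of the path? How high is the climb to it, and where does the step end?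

The path runs in one stage, and the saddle point on it has a single imaginary frequency of 421i cm-1. At that point the optimised structure has C3-C1 at 2.35 Å and O9-C6 at 2.10 Å at the transition state. The finished ring has C3-C1 at 1.53 Å at the product end of the path and O9-C6 at 1.35 Å.

How far the bonding has come needs a measure of its own. The charges are IAO charges and the bond orders are of Wiberg's kind, in the IAO basis, at B3LYP-D3(BJ)/def2-SVP. The bond order of C3-C1 at the transition state, 0.29, and that of O9-C6, 0.31, are about the same. C3-C1 has made 30% of its change in bond order at the transition state, and O9-C6 has made 28% of its change in bond order. The pair also has a synchronicity of 0.98 at the transition state. This is an early transition state.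

What of the bonds already present in the reactants? The saddle point has C3-S8 with a bond order of 1.31 at the transition state, C1-C6 with a bond order of 2.40 and S8-O9 with a bond order of 1.14.

What happens to the charges at the two ends of O9-C6? The calculation pairs a charge of -0.80 e on O9 at the reactant end of the path with a charge of -0.69 e on O9 at the transition state. On the other end it pairs a charge of -0.20 e on C6 at the reactant end of the path with a charge of -0.12 e on C6 at the transition state. Which partner's filled orbital lies closest to the other's empty one? The gap from the HOMO of partner B to the LUMO of partner A at B3LYP-D3(BJ)/def2-SVP, 5.1 eV, is smaller than the gap from the HOMO of partner A to the LUMO of partner B at B3LYP-D3(BJ)/def2-SVP, 6.7 eV.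

Now the height of the climb. Unless something else is named, an energy here is an electronic energy at ωB97M-V/def2-TZVP on geometries from B3LYP-D3(BJ)/def2-SVP in the gas phase, and a barrier is counted from the separated molecules. The calculation gives a barrier of 26.4 kcal/mol in electronic energy above the separated molecules at ωB97M-V/def2-TZVP//B3LYP-D3(BJ)/def2-SVP in the gas phase.

What does it cost, in electronic energy, to bend each partner into shape, and what does their contact return? The 13.6 kcal/mol of electronic energy to distort partner A, the 14.3 kcal/mol of electronic energy to distort partner B and the electronic interaction energy of -11.0 kcal/mol between them add up to the barrier of 16.9 kcal/mol in electronic energy above the separated molecules at B3LYP-D3(BJ)/def2-SVP in the gas phase.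

Where does the step end? The closed ring comes with a reaction energy in electronic energy between the separate, relaxed molecules of the two sides at ωB97M-V/def2-TZVP//B3LYP-D3(BJ)/def2-SVP in the gas phase that comes to -50.3 kcal/mol.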